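`c1ccc([C:1]#[N+:5][S-:2])cc1.CS[C:8]#[CH:3]`

Two bonds have to be made, one at C1 and one at S2 of `c1ccc([C:1]#[N+:5][S-:2])cc1`, and their partners are the two carbons of the triple bond in `CS[C:8]#[CH:3]`: C3, which bears hydrogen, and C8, which bears the methylsulfanyl group. That leaves two ways to pair them. On the substituted carbon at sulfur path, drawn as `c1ccc([C:1]#[N+:5][S-:2])cc1.CS[C:8]#[CH:3]>>CS[c:8]1[s:2][n:5][c:1](-c2ccccc2)[cH:3]1`, C1-C3 forms and S2-C8 forms, and the product is `CSc1cc(-c2ccccc2)ns1`. On the substituted carbon at carbon path, drawn as `c1ccc([C:1]#[N+:5][S-:2])cc1.CS[C:8]#[CH:3]>>CS[c:8]1[c:1](-c2ccccc2)[n:5][s:2][cH:3]1`, C1-C8 forms and S2-C3 forms, and the product is `CS[c:8]1[cH:3][s:2][n:5][c:1]1-c1ccccc1`. Each product carries a five-membered ring. Neither drawing marks a bond as broken outright. C1-N5 and C3-C8, triple as drawn, both end up as ring bonds.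

The drawing alone leaves both pairings open, and a careful reader will want three things settled. How long are the new bonds at each transition state? How high is each barrier? Does anything at the transition states tell the two paths apart?

Lengths can be checked straight away. The optimised saddle point of one pairing shows 2.25 Å for C1-C3 and 2.84 Å for S2-C8 at the transition state of the substituted carbon at sulfur path. Measured the same way, the rival structure has 2.38 Å for C1-C8 and 2.62 Å for S2-C3 at the transition state of the substituted carbon at carbon path. How far have these bonds come? Any word on progress or on charge needs its yardstick: charges are IAO charges and bond orders are Wiberg bond orders in the IAO basis, at B3LYP-D3(BJ)/def2-SVP. On progress, the calculation says that the transition state is early in both paths.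

A length is no height, and a height needs a convention of its own: the level is ωB97M-V/def2-TZVP//B3LYP-D3(BJ)/def2-SVP in the gas phase, the energies are given in electronic energy and a barrier is counted from the separated molecules, unless something else is named. The two barriers can now be set side by side: the barrier in electronic energy above the separated molecules at ωB97M-V/def2-TZVP//B3LYP-D3(BJ)/def2-SVP in the gas phase on the substituted carbon at sulfur path, 10.0 kcal/mol, and that on the substituted carbon at carbon path, 9.4 kcal/mol, are about the same. Is that gap enough to separate them? The barrier in electronic energy above the separated molecules at ωB97M-V/def2-TZVP//B3LYP-D3(BJ)/def2-SVP in the gas phase of the substituted carbon at carbon path and that of the substituted carbon at sulfur path lie 0.6 kcal/mol apart, which counts as about the same. The substituted carbon at carbon path and the substituted carbon at sulfur path lie too close to name a winner.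

What, then, can be seen in the transition states themselves? The atoms of the first molecule come up for inspection: the two paths are about the same in the charge on C1 and the charge on S2, all at the transition state. The atoms of the triple bond remain to be checked, each in its own partnership. One path shows C3 with a charge of -0.28 e at the transition state of the substituted carbon at sulfur path and C8 with a charge of -0.19 e. The rival shows C3 with a charge of -0.24 e at the transition state of the substituted carbon at carbon path and C8 with a charge of -0.25 e.

And the two ring products, once they are made? They can be set side by side as well: the reaction energy in electronic energy between the separate, relaxed molecules of the two sides at ωB97M-V/def2-TZVP//B3LYP-D3(BJ)/def2-SVP in the gas phase on the substituted carbon at carbon path, -84.7 kcal/mol, is higher than that on the substituted carbon at sulfur path, -86.5 kcal/mol. One check remains, and it goes to the level of the geometries themselves: the barrier in electronic energy above the separated molecules at B3LYP-D3(BJ)/def2-SVP in the gas phase on the substituted carbon at sulfur path, 5.5 kcal/mol, and that on the substituted carbon at carbon path, 6.0 kcal/mol, are about the same.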